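An azide and a cyclopropene: the forecaster thought at once of a one-step cycloaddition. I follow that thought before I let any number in.

I look at the drawings myself. The azide is `C[Si](C)(C)C[N:2]=[N+:3]=[N-:7]`. It carries a trimethylsilylmethyl group on N2, then N3, then the terminal N7. The alkene is `[CH:9]1=[CH:4]C1`, a three-membered ring with the double bond C4-C9. The product is `C[Si](C)(C)C[N:2]1[N:3]=[N:7][C@H:9]2C[C@H:4]21`. In it N2-C4 forms and N7-C9 forms. C4-C9 drops to a single bond, and so does N2-N3. A five-membered ring now shares an edge with the three-membered one.

Now the forecaster's reasoning. The forecaster reasoned that nothing breaks, so the cost should lie mainly in bending the azide and pyramidalising the two alkene carbons. It reasoned that the alkene would be unusually cheap to deform toward the product geometry. The forecaster thought the occupied pi orbital of the alkene should sit high, so that it would donate well toward the azide. The silyl-bearing group was expected to change next to nothing. The forecaster concluded that the barrier should be low for an azide cycloaddition.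

On the geometry, the forecaster argued that N7 should be the more electrophilic end of the dipole. It expected N7-C9 to be the shorter of the two new contacts at the saddle point, since N2 bears the substituent. The forecaster also reasoned that a low barrier and a strongly exothermic ring closure should put the transition state early, and that both new bonds would still be long there.

That is the forecast. I turn to the calculation and take one item at a time.

I fix the names: partner A is `C[Si](C)(C)C[N:2]=[N+:3]=[N-:7]`, which bears N2, N3 and N7, and partner B is `[CH:9]1=[CH:4]C1`, which bears C4 and C9.

I begin with geometry. The reacting atoms form a ring of five atoms at the saddle point. The optimised structure has N2-C4 at 2.21 Å at the transition state. For this contact, the forecast of 2.32 Å for N2-C4 is 0.11 Å longer than the calculated value and counts as a hit. I go on to the other contact. Here the saddle point shows N7-C9 at 2.28 Å. The forecast of 2.20 Å for N7-C9 is 0.08 Å shorter than the calculated value and counts as a hit. I set the two side by side: N2-C4 at the transition state, 2.21 Å, is shorter than N7-C9, 2.28 Å. The forecast that N7-C9 would be the shorter contact does not hold. For scale, the product has N2-C4 at 1.43 Å at the product end of the path and N7-C9 at 1.44 Å.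

What moves along the reaction coordinate? The saddle point has a single imaginary frequency of 408i cm-1. Within that mode, N2-C4 makes up 43% of the stretching of the two forming bonds in the imaginary mode, and N7-C9 makes up 57% of the stretching of the two forming bonds in the imaginary mode.

Next question: what does deforming each partner cost? I need an energy convention now: unless something else is named, an energy here is an electronic energy at ωB97M-V/def2-TZVP on geometries from B3LYP-D3(BJ)/def2-SVP in the gas phase, and a barrier is counted from the separated molecules. The split is this: the 14.2 kcal/mol of electronic energy to distort partner A, the 4.9 kcal/mol of electronic energy to distort partner B and the electronic interaction energy of -11.5 kcal/mol between them add up to the barrier of 7.6 kcal/mol in electronic energy above the separated molecules at B3LYP-D3(BJ)/def2-SVP in the gas phase.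

Then the orbitals. In the frontier energies, the gap from the HOMO of partner B to the LUMO of partner A at B3LYP-D3(BJ)/def2-SVP, 6.3 eV, is smaller than the gap from the HOMO of partner A to the LUMO of partner B at B3LYP-D3(BJ)/def2-SVP, 6.6 eV. I check the charge flow as well, and for that I need a definition: bond orders are Wiberg bond orders in the IAO basis and charges are IAO charges, at B3LYP-D3(BJ)/def2-SVP. By that measure, partner A has given up 0.03 e of charge at the transition state.

Now the height of the barrier. I commit to the reference level. The calculation gives a barrier of 12.4 kcal/mol in electronic energy above the separated molecules at ωB97M-V/def2-TZVP//B3LYP-D3(BJ)/def2-SVP in the gas phase. Against that value, the blind forecast of 11.0 kcal/mol for the barrier in electronic energy above the separated molecules at ωB97M-V/def2-TZVP//B3LYP-D3(BJ)/def2-SVP in the gas phase lies 1.4 kcal/mol under the calculated value and counts as a hit.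

The far side of the hill comes next. The ring closure comes with a -58.4 kcal/mol reaction energy in electronic energy between the separate, relaxed molecules of the two sides at ωB97M-V/def2-TZVP//B3LYP-D3(BJ)/def2-SVP in the gas phase.

One question remains: how far along are the bonds at the saddle point? I read the bond orders. As to the two new bonds, the bond order of N2-C4 at the transition state, 0.26, and that of N7-C9, 0.26, are about the same. In terms of progress, on average the two forming bonds stand at 25% of their change in bond order at the transition state. The old double bond shows a bond order of 1.63 for C4-C9. Where the saddle point sits on the path: the blind forecast that the transition state would be early holds: this is an early transition state.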